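Start with the methyl member, `C[C:7]1=[N:4][C:1](=O)[N:3](C)C1`. It is a five-membered ring in which N3 carries a methyl group and sits between the carbonyl carbon C1 and a methylene group. That methylene group leads on to C7, and C7 is double-bonded to N4, which closes the ring back to C1. The product `C[C:7]1([N:4]=[C:1]=O)C[N:3]1C` is an aziridine. N3-C7 forms, N3-C1 breaks, and the carbonyl carbon leaves the ring as an isocyanate group hanging from C7 through N4. The reacting atoms form a ring of four atoms at the transition state.

The cyano member, `C[N:3]1C[C:7](C#N)=[N:4][C:1]1=O`, goes the same way to `C[N:3]1C[C:7]1(C#N)[N:4]=[C:1]=O`. The one change is the group on C7, a cyano group in place of a methyl group. That group stands directly on an atom that takes up a new bond.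

From the structures alone, the forecaster pictured the step as an attack of the N3 lone pair on the imine carbon. It reasoned that a cyano group would pull electrons away from C7 and would make that carbon a readier target. The forecaster thought the cyano group would also take up the negative character building near C7 and N4. A methyl group was expected to feed electrons into C7 and to work against the attack. The forecaster argued that the conjugation of the cyano group with the imine, given up in the product, would count for little beside this. It therefore expected the cyano member to have the lower barrier.

For the energies, the level is ωB97M-V/def2-TZVP//B3LYP-D3(BJ)/def2-SVP in the gas phase and the energies are given in electronic energy, unless something else is named; a barrier is counted from the minimum at the reactant end of the path. On which member comes out where, the blind forecast that the cyano member would have the lower barrier does not hold: the barrier in electronic energy above the minimum at the reactant end of the path at ωB97M-V/def2-TZVP//B3LYP-D3(BJ)/def2-SVP in the gas phase for the methyl member, 65.8 kcal/mol, is lower than that for the cyano member, 68.8 kcal/mol. The blind forecast of 3.0 kcal/mol for the gap by which the cyano member would lie below the other, both barriers taken in electronic energy above the minimum at the reactant end of the path at ωB97M-V/def2-TZVP//B3LYP-D3(BJ)/def2-SVP in the gas phase, came out 6.0 kcal/mol too large. Stated from one member to the other, the barrier in electronic energy above the minimum at the reactant end of the path at ωB97M-V/def2-TZVP//B3LYP-D3(BJ)/def2-SVP in the gas phase of the cyano member lies 3.0 kcal/mol above that of the methyl member.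

Next come the two transition states. For what follows, the bond orders are of Wiberg's kind, in the IAO basis and the charges are IAO charges, at B3LYP-D3(BJ)/def2-SVP. The changed group stands on C7, and the charge there is the thing to look at: the charge on C7 at the transition state of the methyl member, 0.31 e, is more positive than that at the transition state of the cyano member, 0.25 e. Its bonding partner N3 carries -0.19 e on N3 at the transition state of the methyl member and -0.17 e on N3 at the transition state of the cyano member. As for the place of the saddle point along the path, the transition state is central in both members. Across the remaining descriptors, the two members are about the same in the mean share of their change in bond order that the two forming and breaking bonds have made, the charge on C1 and the synchronicity, all at the transition state. At the far end of the step, the reaction energy in electronic energy between the minima at the two ends of the path at ωB97M-V/def2-TZVP//B3LYP-D3(BJ)/def2-SVP in the gas phase for the methyl member, 33.7 kcal/mol, is higher than that for the cyano member, 29.4 kcal/mol.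

The geometry's own level is left. There the methyl member has a barrier of 67.3 kcal/mol in electronic energy above the minimum at the reactant end of the path at B3LYP-D3(BJ)/def2-SVP in the gas phase for the methyl member. The cyano member has a barrier of 69.5 kcal/mol in electronic energy above the minimum at the reactant end of the path at B3LYP-D3(BJ)/def2-SVP in the gas phase for the cyano member.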